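`CC(=O)O/[CH:6]=[CH:8]/[CH2:1][O:3][C:5](N(C)C)=[S:2]`

We have two bonds on the board, S2-C6 to make and O3-C1 to break, and here is the drawing they come from: `CC(=O)O/[CH:6]=[CH:8]/[CH2:1][O:3][C:5](N(C)C)=[S:2]>>CC(=O)O[C@H:6]([CH:8]=[CH2:1])[S:2][C:5](N(C)C)=[O:3]`. As drawn, from left to right, this step is a [3,3] rearrangement of an O-allylic thiono compound to the S-allylic thiolo compound, drawn as one step.

Let us read the rest off the structures. O3 starts out joined to C1, a methylene end, and to C5, which also holds S2 and the dimethylamino group. C1 is joined to C8, and C8 is doubly bonded to C6, which carries the acetoxy group and one hydrogen. Going across to the product, C5-O3 rises to a double bond and S2-C5 drops to a single bond. C1-C8 rises to a double bond and C8-C6 drops to a single bond. The acetoxy group stays on C6, and C6 now holds S2 beside it.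

That leaves us a list of things to settle. Does the whole change pass over one saddle point, or does an intermediate lie on the way? At the saddle point, how long are S2-C6 and O3-C1? Which of the two has come further? Where between reactant and product do we stand? What happens to the charge on O3 and on S2?

Take the path itself: the path has a single stage. At the saddle point the reacting atoms form a ring of six atoms, in the chair shape. The optimised structure there has 2.63 Å for S2-C6 and 1.94 Å for O3-C1 at the transition state. We can set these against the ends of the path, with an O3-C1 distance of 1.44 Å at the reactant end of the path and an S2-C6 distance of 1.86 Å at the product end of the path.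

Now we need a common measure for the two bonds, and charges are IAO charges and bond orders are Wiberg bond orders in the IAO basis, at B3LYP-D3(BJ)/def2-SVP. The saddle point has S2-C6 with a bond order of 0.27 at the transition state and O3-C1 with a bond order of 0.38. Put as progress, S2-C6 stands at 28% of its change in bond order, and O3-C1 stands at 57% of its change in bond order. Along the path S2-C6 lags behind O3-C1. The calculation also gives a synchronicity of 0.67 at the transition state, and the transition state is central.

Turning to the two heteroatoms, O3 carries a charge of -0.33 e on O3 at the reactant end of the path and then a charge of -0.45 e on O3 at the transition state. S2 carries a charge of -0.31 e on S2 at the reactant end of the path and then a charge of -0.29 e on S2 at the transition state.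

How high is the climb to this saddle point? Here the level is ωB97M-V/def2-TZVP//B3LYP-D3(BJ)/def2-SVP in the gas phase, energies are told in free energy (harmonic, 1 atm) and a barrier is measured from the minimum at the reactant end of the path, save where something else is named. On that footing the calculation gives a barrier of 30.8 kcal/mol above the minimum at the reactant end of the path, in free energy (harmonic, 1 atm) at ωB97M-V/def2-TZVP//B3LYP-D3(BJ)/def2-SVP in the gas phase.

We can also ask what a continuum medium does to the climb. Going from the gas phase to the SMD (solvation model based on density) continuum model of acetonitrile at B3LYP-D3(BJ)/def2-SVP, in electronic energy, lowers the barrier, counted from the reactant at its lowest located minimum, by 1.4 kcal/mol.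

One question remains on our list: where does the step end? The step closes with a -9.0 kcal/mol reaction energy between the minima at the two ends of the path, in free energy (harmonic, 1 atm) at ωB97M-V/def2-TZVP//B3LYP-D3(BJ)/def2-SVP in the gas phase.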